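`C[BH-:6](C)[O+:7]=[CH:5]Cc1ccco1`

Two methyl groups, the hydrogen H6 and the oxygen O7 sit on boron B6 in the step in front of you: `C[BH-:6](C)[O+:7]=[CH:5]Cc1ccco1>>C[B:6](C)[O:7][CH2:5]Cc1ccco1`. The step drawn here, read from left to right, is a hydride shift from boron to carbon in the Lewis adduct of a borane and a carbonyl compound.

Now, what is the molecule on the left? You have one species carrying two formal charges, minus on B6 and plus on O7, and it is neutral overall. O7 is drawn with a double bond to C5 and a single bond to B6. And what sits on C5? It carries one hydrogen of its own and a methylene group, and that methylene group links C5 to a furan ring. The ring has five atoms, four carbons and one oxygen, and the methylene group is attached at the ring carbon next to the ring oxygen. None of the ring atoms carries a label, and the ring is drawn the same on both sides of the arrow.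

Which bonds change? Follow H6. B6-H6 breaks, and H6-C5 forms in the same step. C5-O7 drops to a single bond. And B6-O7? It is drawn as a single bond on both sides of the arrow.

What is new on the right? C5 now bears two hydrogens, the former H6 among them, along with the methylene group and O7. B6 bears three groups: the two methyl groups and O7. O7 stands between B6 and C5, with a single bond to each. The formal charges are gone, and the product is drawn neutral at every atom.

Counted from the reactant at its lowest located minimum: electronic energies, gas phase, geometries from B3LYP-D3(BJ)/def2-SVP throughout. The barrier of this step: 10.8 kcal/mol at B3LYP-D3(BJ)/def2-SVP; 9.7 kcal/mol at ωB97M-V/def2-TZVP; the move, -1.1 kcal/mol. Over 151 steps of the class, computed alike, that change has a median of -1.7 kcal/mol; its middle eight tenths run from -2.6 kcal/mol to -0.8 kcal/mol: this step lies inside that span. For a next step of this class computed alike: add the class's median to the barrier at B3LYP-D3(BJ)/def2-SVP and allow for 0.9 kcal/mol: in eight of ten or more of these steps the sum lay that near the barrier at ωB97M-V/def2-TZVP. For this step the sum is 9.1 kcal/mol and the barrier at ωB97M-V/def2-TZVP 9.7 kcal/mol: 0.6 kcal/mol apart, within the allowance; without the median added the miss is 1.1 kcal/mol; this step is itself among the 151 steps counted.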